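Student: In `[H]/N=[CH:4]\[CH:2](C)[CH:7](N)[O:3]C>>C/[CH:2]=[CH:7]/N.[H]/N=[CH:4]/[O:3]C`, which bonds change, and how high is the barrier for splitting the molecule this way?

Tutor: Begin with what the drawing of the reactant `[H]/N=[CH:4]\[CH:2](C)[CH:7](N)[O:3]C` shows. C7 bears an amino group and the methoxy oxygen O3. Its neighbour C2 bears a methyl group and is bonded to C4, the carbon of the imine group. On the other side stand two molecules, `C/[CH:2]=[CH:7]/N` and `[H]/N=[CH:4]/[O:3]C`. Setting the two drawings side by side gives the list of changes. C7-O3 breaks. C2-C4 breaks. C4-O3 forms. C7-C2 rises to a double bond. The four atoms C4, C2, C7 and O3 make up a ring of four at the transition state, and the methoxy group is found on C7 in the reactant and on C4 in the product.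

What would somebody guess from the structures alone? A forecaster who saw no number reasoned that four-membered arrangements of this kind should be costly. It thought that the substituents would make the step polar and so ease it. The forecaster argued that the lone pair of the amino group would push into C7 as the oxygen leaves. It held that the imine carbon would be ready to take up that oxygen. On these reasons the forecaster expected the cleavage at C7 to be further along than the new bond to C4. The forecaster also assumed that an oxygen bridging two carbons with a third between them should keep both partial bonds stretched, with the breaking one expected to be the longer. For the barrier it expected the push and pull of the two nitrogen groups to soften the price of the ring.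

Now the geometry of the saddle point. The calculation gives 1.66 Å for C4-O3 and 1.63 Å for C2-C4 and 2.17 Å for C7-O3 at the transition state. For the forming bond, the forecast of 2.05 Å for C4-O3 came out 0.39 Å too long. For the breaking bond to oxygen, the forecast of 2.15 Å for C7-O3 came out 0.02 Å too short, which counts as a hit.

How far has each bond come? A word on the measures used: the charges are IAO charges and the bond orders are of Wiberg's kind, in the IAO basis, at B3LYP-D3(BJ)/def2-SVP on the data set's geometries. On the two bonds to oxygen, C7-O3 has made 77% of its change in bond order at the transition state, and C4-O3 has made 54% of its change in bond order. On which of them is further along: the blind forecast that C7-O3 would be further along than C4-O3 at the transition state has the numbers leaning in its favour: they put C7-O3 ahead, though not by enough on every measure for a firm call. The carbon-carbon bond is a separate matter: C2-C4 has made 20% of its change in bond order at the transition state. The calculation finds that at the transition state, C2-C4 is less advanced than C7-O3, and likewise at the transition state, C2-C4 is less advanced than C4-O3. The bond orders say it directly: the bond order of C2-C4 at the transition state, 0.80, is larger than that of C7-O3, 0.22. For the bond that becomes the alkene the calculation gives a C7-C2 bond order of 1.11 at the transition state. Was the polar picture visible in the charges? The calculation gives C7 with a charge of 0.14 e and O3 with a charge of -0.50 e. As to where the saddle point stands between the two sides, the saddle point is central.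

Only now the energies, and a convention is needed: the level is B3LYP-D3/TZVP in the gas phase and the energies are given in electronic energy, unless something else is named; a barrier is counted from the reactant as the data set optimised it on its own. The energies are the RGD1 data set's own, at B3LYP-D3/TZVP; the set assigned the saddle point to this reaction with a trained classifier and reports no path followed from it at a DFT level; bond orders and charges are ours, at B3LYP-D3(BJ)/def2-SVP on the data set's geometries. For the climb the calculation gives a barrier of 56.9 kcal/mol in electronic energy at B3LYP-D3/TZVP in the gas phase (above the reactant as the data set optimised it on its own). On the height, the blind forecast of 35.0 kcal/mol for the barrier in electronic energy at B3LYP-D3/TZVP in the gas phase (above the reactant as the data set optimised it on its own) came out 21.9 kcal/mol too low. Comparing the two sides, the calculation gives a reaction energy of 12.6 kcal/mol in electronic energy at B3LYP-D3/TZVP in the gas phase (between the molecules of the two sides, each as the data set optimised it on its own). For the way back, joining the two products into the reactant, it gives a reverse barrier of 44.3 kcal/mol in electronic energy at B3LYP-D3/TZVP in the gas phase (above the separate products, each as the data set optimised it on its own).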